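Reading this one the way I would read a scheme on a slide, I start with what hangs on each reacting atom. The step as drawn is `[CH2:3]=[NH+:7][CH2-:8].CO/[CH:2]=[CH:1]/C>>CO[C@@H:2]1[CH2:8][NH:7][CH2:3][C@H:1]1C`. On the left sits a three-atom chain, C3, N7 and C8. N7 in the middle carries one hydrogen and a positive charge. Both ends of the chain are methylene groups with no substituent: C3 is drawn double to N7, and C8 is drawn single to N7 and carries the negative charge. On the right sits an alkene with one group on each carbon: C2 has the methoxy group, C1 has the methyl group, and the two groups are drawn trans across C1-C2.

As drawn, from left to right, this step is a 1,3-dipolar cycloaddition of an azomethine ylide to an alkene.

Two bonds form, C3-C1 and C8-C2, so the methyl-bearing carbon ends up joined to C3 and the methoxy-bearing carbon joined to C8. C3-N7 drops to a single bond, and C1-C2 drops to a single bond. The product, `CO[C@@H]1CNC[C@H]1C`, is a neutral five-membered ring of four carbons and one nitrogen, and the formal charges of the left-hand partner are gone from it. The path at hand is the exo one, with the methyl group as the reference group.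

What I want from the calculation is the height of the barrier and the place of the transition state on the path. Two conventions come with those answers. Unless something else is named, an energy here is an electronic energy at B3LYP-D3(BJ)/def2-SVP in the gas phase and a barrier is counted from the complex of the two partners. By bond order is meant the Wiberg bond order in the IAO basis.

Where does the transition state lie? 41% of the stretch of the path in which the bonds change lies before the transition state.

How far have the two forming bonds come there? Early or late is judged here by the bond orders: on average the two forming bonds have come 27% of their way at the transition state (early under 40%, late over 60%), which makes it early; the place on the way, in per cent of the stretch, is a second measure.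

How high is the climb? The calculation finds a 9.3 kcal/mol barrier at B3LYP-D3(BJ)/def2-SVP in the gas phase, in electronic energy, above the complex of the two partners. Beside it stands an 8.6 kcal/mol barrier at ωB97M-V/def2-TZVP//B3LYP-D3(BJ)/def2-SVP in the gas phase, in electronic energy, above the complex of the two partners.

Now the stretch itself. Along the path the bonds change in one stage.

Beyond the transition state, the atoms to watch are C3 and C1 on one side of the ring, and C8 and C2 on the other. Once 49% of the stretch of the path in which the bonds change lies behind, the electronic energy at B3LYP-D3(BJ)/def2-SVP in the gas phase has come to 8.4 kcal/mol above the complex of the two partners; C3-C1 measures 2.32 Å (bond order 0.39), C8-C2 measures 2.37 Å (0.37).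

The same pairs of atoms are worth reading once again, further along the path. Once 99% of that stretch lies behind, the energy has come to -44.0 kcal/mol; C3-C1 measures 1.69 Å (bond order 0.93), C8-C2 measures 1.72 Å (0.90). The path goes on beyond the point at 99% of that stretch: the energy there is still 10.9 kcal/mol above the minimum at the product end of the path. The step as a whole comes to a -54.9 kcal/mol reaction energy at B3LYP-D3(BJ)/def2-SVP in the gas phase, in electronic energy, between the minima at the two ends of the path. For steps of this kind the more reliable ωB97M-V/def2-TZVP puts the reaction energy about 9 kcal/mol lower than B3LYP-D3(BJ)/def2-SVP does, which would make it about -64 kcal/mol for this step.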